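On the board we have `C=[NH+:9]/C(C)=[C-:12]\[CH:8]=[CH2:10]>>C=[N:9]C(C)=[C:12]=[CH:8][CH3:10]` and `C=C1[C-:3](N)[C:2](=[CH2:13])[N+:1]1(C)N>>C=C([C:3](N)=[C:2]=[CH2:13])[N:1](C)N`, the first reaction and the second reaction. Do these two barriers keep their order and their distance from each other on the way from electronic energy to free energy?

Let us read the drawings one by one, and we begin with the first reaction. Its starting molecule, `C=[NH+:9]/C(C)=[C-:12]\[CH:8]=[CH2:10]`, is an open chain. N9 carries a formal positive charge. It is double-bonded to a terminal methylene group, it holds the hydrogen H9, and its third partner is a carbon that bears a methyl group. That carbon is double-bonded to C12, which carries the formal negative charge. C12 in turn is joined to C8, and C8 is double-bonded to the terminal methylene carbon C10. We have, then, a plus on nitrogen and a minus on carbon within one chain, with a vinyl group on the charged carbon.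

What changes here? H9 leaves the nitrogen and arrives at the outer end of the vinyl group. The N9-H9 bond breaks. The C10-H9 bond forms. C10-C8 drops to a single bond, and C8-C12 rises to a double bond. In the product, `C=[N:9]C(C)=[C:12]=[CH:8][CH3:10]`, both formal charges are gone. N9 is a neutral imine nitrogen that keeps its double bond to the methylene group. C10 is now a methyl carbon. C12 now holds two cumulated double bonds, one to the methyl-bearing carbon and one to C8. This allene was not there at the start.

Now we turn to the second reaction. Its starting molecule is a four-membered ring of three carbons and one nitrogen. In `C=C1[C-:3](N)[C:2](=[CH2:13])[N+:1]1(C)N`, N1 is the ring nitrogen, and it carries the formal positive charge. It is bonded to two ring carbons, to a methyl group and to an amino group. C2 is the ring carbon next to N1, and it bears the exocyclic methylene carbon C13. C3 comes next in the ring, with the formal negative charge and an amino group of its own. The remaining ring carbon, between C3 and N1, bears another exocyclic methylene group.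

What changes in this one? The N1-C2 bond breaks, and the ring opens. C2-C3 rises to a double bond. No bond forms, and no atom moves from one partner to another. In the product, `C=C([C:3](N)=[C:2]=[CH2:13])[N:1](C)N`, we have an open chain and the formal charges are gone. N1 is neutral and keeps its methyl group, its amino group and its bond to the methylene-bearing carbon. C2 holds two cumulated double bonds, one to C3 and one to C13, which again makes an allene. C3 keeps its amino group.

We set the two drawings side by side. Both starting molecules carry a plus on nitrogen and a minus on carbon, and both products are neutral. In both, the bond that breaks is a bond to the positively charged nitrogen, and in both an allene appears. Elsewhere they part company. One starts as a chain and stays a chain, while the other starts as a ring and ends as a chain. One makes a new bond to carbon, and the other makes none. The second reaction's molecule also bears two amino groups and a nitrogen-nitrogen bond, which have no counterpart in the first.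

Sorting the pair by what takes part, in the first reaction a hydrogen is among the atoms whose bonds form or break, in the second reaction none is; both start from one molecule and end as one.

Now we need energies, and a convention for them. The level is ωB97M-V/def2-TZVP on geometries from B3LYP-D3(BJ)/def2-SVP in the gas phase throughout; each barrier is counted from the minimum at the reactant end of the path. Temperature 298.15 K; zero-point and thermal terms from the frequencies at B3LYP-D3(BJ)/def2-SVP. The first reaction's barrier in kcal/mol: electronic energy 12.5; with zero-point energy 9.4; enthalpy 9.0; free energy (harmonic, 1 atm) 10.0; free energy (low modes after Grimme, 1 M) 9.9. For the second reaction, in kcal/mol: 11.6 in electronic energy, 10.5 with zero-point energy, 10.3 as an enthalpy, 10.6 as a free energy (harmonic, 1 atm), 10.6 as a free energy (low modes after Grimme, 1 M).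

What does the zero-point energy do to each barrier? In the calculation, zero-point energy shifts the first reaction's barrier by -3.1 kcal/mol and the second reaction's by -1.1 kcal/mol; 2.0 kcal/mol lies between the two steps, and the lower one is the first reaction's. And what of the step from enthalpy to free energy? There, going from enthalpy to free energy (harmonic, 1 atm) moves the first reaction's barrier by +1.0 kcal/mol and the second's by +0.3 kcal/mol: about the same step in both.

How do these zero-point steps stand among other computed reactions of the same kinds? Against that background, -3.1 kcal/mol is the first reaction's zero-point step; the 2,900 computed reactions from one molecule with a hydrogen among the atoms whose bonds form or break have a median of -3.7 kcal/mol, with the first tenth at -5.5 kcal/mol and the last at -2.6 kcal/mol: it lies between the two tenths. Likewise, among the 4,051 computed reactions from one molecule with no hydrogen among the atoms whose bonds form or break the zero-point step has a median of -1.8 kcal/mol and its first and last tenth at -3.3 kcal/mol and -0.8 kcal/mol: the second reaction's, -1.1 kcal/mol, lies between these two tenths.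

One point of bookkeeping is left, the standard state. Moving the standard state from 1 atm to 1 M leaves both free-energy barriers as they are: in each reaction one species goes in and one saddle point comes out.

That brings us back to the question on the board. At the end of the walk, the two barriers, within 1.0 kcal/mol of each other in electronic energy, lie 0.7 kcal/mol apart in free energy (low modes after Grimme, 1 M), the second reaction's the higher. Then the zero-point steps once again: as in 81 of 100 pairs of this kind, the reaction with a hydrogen among the atoms whose bonds form or break has the lower zero-point step.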